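Before any number is trusted, what do the drawn structures themselves say? The diene partner `CS[c:3]1o[cH:8][cH:9][cH:7]1` is a five-membered ring with one oxygen atom, and it carries a methylthio group on C3, the ring carbon next to that oxygen. C8, on the other side of the oxygen, bears only hydrogen, as do C7 and C9. The other partner, `O=C[CH:1]=[CH2:6]`, has an aldehyde group on C1, while C6 is an unsubstituted methylene end. In the product `CS[C@:3]12O[C@H:8]([CH:9]=[CH:7]1)[CH2:6][C@@H:1]2C=O` C3-C1 is a new bond and C8-C6 is a new bond. C3-C7 drops to a single bond, C9-C8 drops to a single bond, and C1-C6 drops to a single bond, while C7-C9 rises to a double bond. The carbon with the sulfur group thus ends up joined to the carbon with the aldehyde group. At the saddle point the reacting atoms form a ring of six atoms, in the endo arrangement with the enal s-cis.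

How high is the climb to that saddle point, and does the product lie below the starting molecules? A convention has to be fixed beforehand: energies are given in electronic energy at B3LYP-D3(BJ)/def2-SVP in the gas phase, unless something else is named, and a barrier is counted from the separated molecules. The optimised structures then yield a barrier in electronic energy above the separated molecules at B3LYP-D3(BJ)/def2-SVP in the gas phase that comes to 9.1 kcal/mol. For the whole step the calculation finds a reaction energy in electronic energy between the separate, relaxed molecules of the two sides at B3LYP-D3(BJ)/def2-SVP in the gas phase that comes to -10.7 kcal/mol.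

How much of that barrier hangs on the dispersion term? Here, at B3LYP-D3(BJ)/def2-SVP, in electronic energy, the D3(BJ) dispersion term lowers the barrier, counted from the separated molecules, by 8.9 kcal/mol. Single points with the term left out give a barrier in electronic energy above the separated molecules at B3LYP/def2-SVP//B3LYP-D3(BJ)/def2-SVP in the gas phase that comes to 18.1 kcal/mol, and beside it stands a reaction energy in electronic energy between the separate, relaxed molecules of the two sides at B3LYP/def2-SVP//B3LYP-D3(BJ)/def2-SVP in the gas phase that comes to -1.7 kcal/mol.

What does another basis set do under the same method? The answer is that in electronic energy in the gas phase, the change from B3LYP-D3(BJ)/def2-SVP to B3LYP-D3(BJ)/6-31G(d)//B3LYP-D3(BJ)/def2-SVP moves the barrier, counted from the separated molecules, by 0.3 kcal/mol, which counts as about the same. The number behind this is a barrier in electronic energy above the separated molecules at B3LYP-D3(BJ)/6-31G(d)//B3LYP-D3(BJ)/def2-SVP in the gas phase that comes to 8.9 kcal/mol.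

Next, what comes of keeping the basis set and exchanging the method? As computed, in electronic energy in the gas phase, the change from B3LYP-D3(BJ)/def2-SVP to PBE0-D3(BJ)/def2-SVP//B3LYP-D3(BJ)/def2-SVP lowers the barrier, counted from the separated molecules, by 2.6 kcal/mol. This level has a barrier in electronic energy above the separated molecules at PBE0-D3(BJ)/def2-SVP//B3LYP-D3(BJ)/def2-SVP in the gas phase that comes to 6.6 kcal/mol, along with a reaction energy in electronic energy between the separate, relaxed molecules of the two sides at PBE0-D3(BJ)/def2-SVP//B3LYP-D3(BJ)/def2-SVP in the gas phase that comes to -20.0 kcal/mol.

Two levels remain in which both parts differ. For one of them, in electronic energy in the gas phase, the change from B3LYP-D3(BJ)/def2-SVP to ωB97X-D/6-311+G(d,p)//B3LYP-D3(BJ)/def2-SVP raises the barrier, counted from the separated molecules, by 5.2 kcal/mol. Its energy for the whole step is a reaction energy in electronic energy between the separate, relaxed molecules of the two sides at ωB97X-D/6-311+G(d,p)//B3LYP-D3(BJ)/def2-SVP in the gas phase that comes to -14.1 kcal/mol. For the other, in electronic energy in the gas phase, the change from B3LYP-D3(BJ)/def2-SVP to ωB97M-V/def2-TZVP//B3LYP-D3(BJ)/def2-SVP raises the barrier, counted from the separated molecules, by 6.4 kcal/mol. The step as a whole receives a reaction energy in electronic energy between the separate, relaxed molecules of the two sides at ωB97M-V/def2-TZVP//B3LYP-D3(BJ)/def2-SVP in the gas phase that comes to -14.9 kcal/mol.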